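Let us begin with the reaction as drawn, `COC(=O)[N-:2][N+:9](C)=[CH2:6].CO[C:7]#[C:3]C>>COC(=O)[N:2]1[N:9](C)[CH2:6][C:7](OC)=[C:3]1C`, and read off which groups stand on the reacting atoms. What do you find on the left-hand partner, `[CH2:6]=[N+:9](C)[N-:2]C(=O)OC`? You find a chain of three heavy atoms: C6, N9 and N2. C6 is a methylene end, joined by a double bond to N9. N9 bears a formal positive charge and a methyl group. N2, its neighbour, bears a formal negative charge and the ester group, whose carbonyl carbon is bonded directly to N2.

And the other partner, `C[C:3]#[C:7]OC`? It is a carbon-carbon triple bond with one group on each end. C7 bears a methoxy group through its oxygen, and C3 bears a methyl group.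

Now look across the arrow at `COC(=O)[N:2]1[C:3](C)=[C:7](OC)[CH2:6][N:9]1C`. Which atoms have met? C6 is now bonded to C7, so the methylene end has joined the carbon with the methoxy group. N2 is now bonded to C3, so the nitrogen with the ester group has joined the carbon with the methyl group. Two bonds form in this step: C6-C7 is a new bond, and N2-C3 is a new bond. Meanwhile C6-N9 drops to a single bond, and C7-C3 drops from a triple to a double bond. Walk around the product and count: N2, N9, C6, C7, C3, then back to N2. That makes a five-membered ring, with its one double bond between C7 and C3. Every group stays on the atom that carried it.

How high is the barrier to this ring, and how far does that height differ from one setting to the next?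

Energies are electronic, at B3LYP-D3(BJ)/def2-SVP; the barrier is counted from the complex of the two partners; each number in a solvent rests on single points at the gas-phase geometries and is set against the gas phase; 0.5 kcal/mol or less counts as about the same. The calculation gives this step a barrier of 10.5 kcal/mol in the gas phase. For acetonitrile, the conductor-like model raises the barrier by 2.1 kcal/mol; SMD raises it by 1.7 kcal/mol. For toluene, the conductor-like model raises the barrier by 1.1 kcal/mol; SMD raises it by 0.5 kcal/mol: the second counts as about the same as in the gas phase. Acetonitrile leaves the barrier 1.0 kcal/mol above where toluene leaves it, both in the conductor-like model. Back to the structures: N2 and N9 carry formal charges in `[CH2:6]=[N+:9](C)[N-:2]C(=O)OC`, and `COC(=O)[N:2]1[C:3](C)=[C:7](OC)[CH2:6][N:9]1C` is drawn with none. Charges are IAO charges. As drawn, the labelled atoms are N2, N9 and C6 in `[CH2:6]=[N+:9](C)[N-:2]C(=O)OC` and C7 and C3 in `C[C:3]#[C:7]OC`: C6-C7 and N2-C3 are new bonds, C6-N9 drops to a single bond, and C7-C3 drops to a double bond. Signs aside, the labelled atoms bear 0.20 e less charge at the transition state than at the reactant end of the path. Take 100 steps computed alike whose labelled atoms bear over 0.10 e less charge, signs aside, at the transition state: acetonitrile in the conductor-like model lowers the barrier in 31 of them, leaves it about the same in 36 and raises it in 33; this step is among the 33 with the higher barrier; in SMD acetonitrile raises this step's barrier.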